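In `CC(C)[C:5]1=[CH:2][CH2:8][S:7](=O)(=O)[C@H:9]1C>>CC(C)/[C:5]([CH:2]=[CH2:8])=[CH:9]/C.O=[S:7]=O` an isopropyl group sits on the alkene carbon C5, and a methyl group and one hydrogen sit on C9, the stereocentre next to it. C2 carries one hydrogen and C8 carries two, with no other group on either. The reactant is a cyclic sulfone with a five-membered ring. Its ring runs C5, C2, C8, S7, C9 and back to C5, with two oxo groups on the sulfur S7. S7 is flanked by two saturated carbons, C8 and C9, and its bonds to them are the ones that go: C8-S7 breaks and C9-S7 breaks in the same step, and S7 leaves with its two oxygens as sulfur dioxide. The carbon skeleton comes away as an open-chain diene. C8-C2 rises to a double bond, C5-C9 rises to a double bond, and C2-C5 drops to a single bond. C8 ends as a terminal methylene, and C9 ends as a doubly bonded carbon with no sulfur on it.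

We have computed 34 reactions of this reaction's class ourselves and counted them into a card (a summary in numbers, counted over reactions of one class); as drawn, each of them is a cheletropic loss of sulfur dioxide from a 3-sulfolene to a diene; without exception they start from a 2-methyl-3-sulfolene with a group at position 3, or a 2-phenyl-3-sulfolene with a group at position 3 or 4; the card takes, of each reaction, the path that forms the new stereogenic double bond in the (Z) form. Electronic energies throughout, at ωB97M-V/def2-TZVP//B3LYP-D3(BJ)/def2-SVP in the gas phase; barriers are measured from the minimum at the reactant end of the path. On the card the middle eight tenths of the barriers run from 31.9 kcal/mol to 37.2 kcal/mol, around a median of 33.0 kcal/mol. As an estimate for a member left out, the median of the others has a mean absolute error of 1.5 kcal/mol; for 74% of the members it lies within two kcal/mol. The other members' median gives this reaction 32.9 kcal/mol. The barrier that the calculation finds for this reaction is 37.7 kcal/mol. This barrier lies over the upper end of the span in which eight of ten of the card's barriers lie. The estimate is 4.8 kcal/mol too low; this miss is larger than the card's mean error, 1.5 kcal/mol. The card tells the two breaking bonds by their length: in each of its reactions the shorter one and the longer one; at the saddle point, for the shorter breaking bond (C9-S7 here) eight of ten of the card's reactions have 2.17 Å to 2.29 Å, the card estimates 2.21 Å, and the calculation gives 2.26 Å; for the longer breaking bond (C8-S7 here) eight of ten of the card's reactions have 2.36 Å to 2.52 Å, the card estimates 2.41 Å, and the calculation gives 2.46 Å.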